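Whoever made the blind forecast for this case could see the drawn structures, the bonds that change, the level, the medium and what was asked, and could see no number of the calculation. It could not see a saddle point, a charge or an orbital energy. The reaction in front of it was `Fc1ccc([N:1]=[N+:9]=[N-:7])cc1.O=C(C(F)(F)F)[CH:2]=[CH2:3]>>O=C(C(F)(F)F)[C@@H:2]1[N:1](c2ccc(F)cc2)[N:9]=[N:7][CH2:3]1`. The step drawn here, read from left to right, is a 1,3-dipolar cycloaddition of an azide to an alkene. Partner A is `[N-:7]=[N+:9]=[N:1]c1ccc(F)cc1`, which bears N1, N7 and N9, and partner B is `[CH2:3]=[CH:2]C(=O)C(F)(F)F`, which bears C2 and C3.

The drawing alone settles several things. N1 carries the fluorophenyl ring, and N7 is the terminal nitrogen of the chain N1, N9, N7. C2 carries the carbonyl group with its trifluoromethyl group, and C3 is the methylene end of the double bond. N1-C2 forms at one end and N7-C3 forms at the other, and a ring of five atoms closes with C2 and C3 next to each other.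

The forecaster reasoned that the acyl group should polarize the alkene and make C3 its electron-poor site. It mistook N7 for the nucleophilic end, which in an azide is the substituted nitrogen, here N1. The forecaster expected the azide's filled orbital to donate into the alkene's empty orbital, with the largest coefficients at N7 and C3, though that filled orbital is in fact larger at N1 than at N7. From its mistaken premise about N7, the forecaster thought N1-C2 should be held back by a poorer electronic match. The forecaster judged that bond formation at the transition state would be modest overall. It concluded that the transition state would be early. N1-C2 should stay the longer of the two forming bonds at that point. The forecaster assumed a slow process with an entropic penalty. It expected the loss of translational and rotational freedom to add to the free energy cost. The forecaster reasoned that the electron-poor alkene should help.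

The calculation locates a saddle point with a single imaginary frequency of 419i cm-1, and along the path the bonds change in one stage. How long are the two forming bonds there? The optimised structure has N7-C3 measuring 1.94 Å at the transition state. The forecast of 2.20 Å for N7-C3 was 0.26 Å too long. For the bond at the other end of the azide, the same structure has N1-C2 measuring 2.22 Å. The forecast of 2.50 Å for N1-C2 was 0.28 Å too long. The finished ring then has N1-C2 measuring 1.46 Å at the product end of the path and N7-C3 measuring 1.48 Å.

The bond orders are of Wiberg's kind, in the IAO basis and the charges are IAO charges, at B3LYP-D3(BJ)/def2-SVP. How far have the bonds come at the saddle point? The two forming bonds show a bond order of 0.28 for N1-C2 at the transition state and a bond order of 0.49 for N7-C3. Within the two partners the calculation has a bond order of 1.42 for N1-N9, a bond order of 1.42 for C2-C3 and a bond order of 2.04 for N7-N9. In terms of progress, N1-C2 has covered 29% of the way to its product bond order, and N7-C3 has covered 48% of the way to its product bond order. On average the two forming bonds stand at 39% of their change in bond order. The blind forecast that the transition state would be early holds: this is an early transition state.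

On the relation between the two forming bonds, N7-C3 is further along than N1-C2 at the transition state, and along the path N7-C3 changes before N1-C2. N1-C2 makes up 22% of the stretching of the two forming bonds in the imaginary mode, and N7-C3 makes up 78% of the stretching of the two forming bonds in the imaginary mode.

What moves between the partners at that point? Partner A has given up 0.03 e of charge at the transition state, and partner B has taken up 0.03 e of charge at the transition state. The nitrogen that bears the ring shows -0.26 e on N1 at the reactant end of the path and -0.16 e on N1 at the transition state. The other reacting nitrogen shows -0.17 e on N7 at the reactant end of the path and -0.14 e on N7 at the transition state. The separated partners offer one view of this exchange. Their frontier orbitals include the HOMO of partner A at -6.4 eV at B3LYP-D3(BJ)/def2-SVP and the LUMO of partner B at -2.6 eV at B3LYP-D3(BJ)/def2-SVP. The gap from the HOMO of partner B to the LUMO of partner A at B3LYP-D3(BJ)/def2-SVP, 6.7 eV, is larger than the gap from the HOMO of partner A to the LUMO of partner B at B3LYP-D3(BJ)/def2-SVP, 3.8 eV.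

What remains is the cost of reaching this shape and the height of the step. For these energies, unless the sentence names something else, read every energy as free energy (low modes after Grimme, 1 M) at ωB97M-V/def2-TZVP on geometries from B3LYP-D3(BJ)/def2-SVP in the gas phase and every barrier as measured from the separated molecules. The electronic distortion energy of partner A at B3LYP-D3(BJ)/def2-SVP in the gas phase, 23.1 kcal/mol, is larger than that of partner B, 8.5 kcal/mol. The 23.1 kcal/mol of electronic energy to distort partner A, the 8.5 kcal/mol of electronic energy to distort partner B and the electronic interaction energy of -22.6 kcal/mol between them add up to the barrier of 9.0 kcal/mol in electronic energy above the separated molecules at B3LYP-D3(BJ)/def2-SVP in the gas phase. On the medium, going from the gas phase to a conductor-like polarizable continuum model of acetonitrile at B3LYP-D3(BJ)/def2-SVP, in electronic energy, raises the barrier, counted from the separated molecules, by 1.5 kcal/mol. With the second model of that medium, going from the gas phase to the SMD (solvation model based on density) continuum model of acetonitrile at B3LYP-D3(BJ)/def2-SVP, in electronic energy, moves the barrier, counted from the separated molecules, by 0.0 kcal/mol: the two values count as about the same. Over the whole step the calculation arrives at a reaction energy of -10.0 kcal/mol at ωB97M-V/def2-TZVP//B3LYP-D3(BJ)/def2-SVP in the gas phase, in free energy (low modes after Grimme, 1 M), between the separate, relaxed molecules of the two sides. How high is the step in free energy? One set of structures, the saddle point and the minima on both sides as optimised at B3LYP-D3(BJ)/def2-SVP, gives a barrier in free energy (low modes after Grimme, 1 M) above the separated molecules in the gas phase of 23.0 kcal/mol at B3LYP-D3(BJ)/def2-SVP, 28.3 kcal/mol at M06-2X/6-311+G(d,p), 26.2 kcal/mol at M06-2X/6-31G(d), 26.6 kcal/mol at PBE0-D3(BJ)/def2-TZVP and 30.2 kcal/mol at ωB97M-V/def2-TZVP. The blind forecast of 26.0 kcal/mol for the barrier in free energy (low modes after Grimme, 1 M) above the separated molecules at ωB97M-V/def2-TZVP//B3LYP-D3(BJ)/def2-SVP in the gas phase was 4.2 kcal/mol too low.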